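`C[C:5]1=[CH:4][CH:8]=[C:6](c2ccccc2Cl)[CH2:3][S:9](=O)(=O)[CH2:2]1`

The bonds that have to break are C3-S9 and C2-S9, and the drawing has none to form between atoms that stand apart in the reactant: `C[C:5]1=[CH:4][CH:8]=[C:6](c2ccccc2Cl)[CH2:3][S:9](=O)(=O)[CH2:2]1>>C[C:5](/[CH:4]=[CH:8]\[C:6](c1ccccc1Cl)=[CH2:3])=[CH2:2].O=[S:9]=O`. The step drawn here, read from left to right, is a cheletropic loss of sulfur dioxide from a 2,7-dihydrothiepine 1,1-dioxide to a hexa-1,3,5-triene whose middle double bond is cis along the chain. The reactant `C[C:5]1=[CH:4][CH:8]=[C:6](c2ccccc2Cl)[CH2:3][S:9](=O)(=O)[CH2:2]1` is a neutral ring of seven atoms, which read round the ring as S9, C2, C5, C4, C8, C6 and C3. S9 carries two oxygen atoms, each drawn with a double bond, and its two remaining bonds run to the methylene carbons C2 and C3. C2 is joined to C5, which bears a methyl group, and C3 is joined to C6, which bears a phenyl ring with a chlorine atom on the carbon next to the point of attachment. C4 and C8 each bear one hydrogen, and the double bonds of the ring are drawn at C4-C5 and C6-C8, with C4 and C8 joined by a single bond. The ring opens at S9, which leaves with its two oxygen atoms as `O=S=O`. In the carbon skeleton, C3-C6 rises to a double bond, C8-C4 rises to a double bond, C5-C2 rises to a double bond, C6-C8 drops to a single bond and C4-C5 drops to a single bond. The new chain `[CH2:2]=[C:5](C)/[CH:4]=[CH:8]\[C:6](=[CH2:3])c1ccccc1Cl` has six carbons from C2 to C3, and C2 and C3 each end it as a terminal methylene group bonded to one carbon only. Both barriers are electronic energies in the gas phase, counted from the reactant at its lowest located minimum, on geometries from B3LYP-D3(BJ)/def2-SVP. 20.1 kcal/mol at B3LYP-D3(BJ)/def2-SVP, 26.6 kcal/mol at B3LYP-D3(BJ)/def2-TZVP: this step's barrier moves by +6.5 kcal/mol between the two. That move has a median of +4.9 kcal/mol in its class (109 steps computed alike) and runs from +4.3 kcal/mol to +5.3 kcal/mol in eight of ten: this step lies over the upper end of that span. With the median of the class added, the barrier at B3LYP-D3(BJ)/def2-SVP met the one at B3LYP-D3(BJ)/def2-TZVP within 0.6 kcal/mol in eight of ten or more of the counted steps; the same sum and allowance serve for a next step computed alike. Taken as it is, this step's barrier at B3LYP-D3(BJ)/def2-SVP misses the one at B3LYP-D3(BJ)/def2-TZVP by 6.5 kcal/mol; adding the median gives 25.0 kcal/mol and leaves 1.6 kcal/mol: outside the allowance. This step is one of the 109 steps counted. With the geometries unchanged, a better level, ωB97M-V/def2-TZVP, gives this step a barrier of 37.8 kcal/mol.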